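What actually has to happen to the bonds in `FC(F)(F)O[C:9](=[CH2:5])[N-:8][N+:2]#[C:7]c1ccccc1>>FC(F)(F)O[C:9]1=[N:8][N:2]=[C:7](c2ccccc2)[CH2:5]1`?

Let us begin with the labels. C7-C5 forms, and it is the one new bond in the drawing. No bond breaks. Around that new link the drawn bonds shift: C9-C5 drops to a single bond, N8-C9 rises to a double bond, and C7-N2 is drawn triple on the left and double on the right.

Now read the reactant as an open chain. Start at the methylene end, C5, and walk through C9, N8 and N2 to C7. The two ends of this chain are the atoms that have to meet. The negative formal charge is drawn on N8 and the positive one on N2, while the product as drawn carries no formal charge. C9 bears the trifluoromethoxy group, C7 bears the phenyl group, and both groups stay where they are. C5 keeps its two hydrogens, and no hydrogen moves. The product holds a five-membered ring of three carbons and two nitrogens.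

The step drawn here, read from left to right, is a 1,5-electrocyclisation of an N-vinyl nitrile imine.

That leaves several open questions. How close are the two chain ends at the saddle point? Do the bonds around the new link keep pace with it? Does charge pass between the two carbons that meet? How high is the climb, and where does the step end?

Take the geometry to begin with. The saddle point has a single imaginary frequency of 408i cm-1. The optimised structure there has C7-C5 at 2.42 Å at the transition state, set against C7-C5 at 1.51 Å at the product end of the path.

To see how far the bonding has come, we need a measure. The bond orders are of Wiberg's kind, in the IAO basis and the charges are IAO charges, at B3LYP-D3(BJ)/def2-SVP. C7-C5 has made 27% of its change in bond order at the transition state, with a C7-C5 bond order of 0.32. The neighbouring bonds stand at an N8-C9 bond order of 1.31, a C9-C5 bond order of 1.50 and a C7-N2 bond order of 2.01. This is an early transition state, and along the path the bonds change in one stage.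

What about the charges on the two carbons? The methylene end has -0.41 e on C5 at the reactant end of the path and -0.41 e on C5 at the transition state. Its partner has 0.08 e on C7 at the reactant end of the path and 0.08 e on C7 at the transition state.

Now for the energies. Energies are given in free energy (harmonic, 1 atm) at ωB97M-V/def2-TZVP//B3LYP-D3(BJ)/def2-SVP in the gas phase, unless something else is named, and a barrier is counted from the minimum at the reactant end of the path. For this step the calculation gives a barrier in free energy (harmonic, 1 atm) above the minimum at the reactant end of the path at ωB97M-V/def2-TZVP//B3LYP-D3(BJ)/def2-SVP in the gas phase that comes to 14.9 kcal/mol. The step ends with a reaction energy of -45.9 kcal/mol in free energy (harmonic, 1 atm) between the minima at the two ends of the path at ωB97M-V/def2-TZVP//B3LYP-D3(BJ)/def2-SVP in the gas phase.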